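`Clc1ccccc1[C:2]([CH2:1][CH2:6][CH:9]=[CH2:7])=[CH2:4]`

The case under discussion is an open-chain diene carrying one aryl group, and much can be read from the drawing alone. C2 bears a chlorophenyl ring, with the chlorine on the ring carbon next to the point of attachment. C2 also bears two carbons of the reacting chain: C4, a terminal methylene joined to C2 by a double bond, and C1, a methylene joined to C2 by a single bond. From C1 the chain runs to C6, a second methylene, and then to C9, which carries one hydrogen and is joined by a double bond to C7, the other terminal methylene. The step as drawn is `Clc1ccccc1[C:2]([CH2:1][CH2:6][CH:9]=[CH2:7])=[CH2:4]>>Clc1ccccc1[C:2](=[CH2:1])[CH2:4][CH2:7][CH:9]=[CH2:6]`.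

Six carbons therefore make up the reacting unit, with a double bond at each end and the single bond C6-C1 at its centre. The connectivity is that of a Cope rearrangement: one bond forms and one breaks. C7-C4 forms between the two terminal methylene carbons, and C6-C1 breaks. C9-C6 rises to a double bond, as does C1-C2, while C7-C9 and C2-C4 each drop to a single bond. The aryl group stays on C2 throughout. Read without labels, the product is identical to the reactant, `C=CCCC(=C)c1ccccc1Cl`: the aryl-bearing carbon again carries a terminal methylene and a chain ending in a vinyl group, but the atoms filling those positions have exchanged roles. At the saddle point, the reacting atoms form a ring of six atoms in a boat shape. How high is the barrier to this reorganisation?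

No structure was relaxed in a solvent: each number there rests on single points at the gas-phase geometries and is set against the gas phase; energies are electronic, at B3LYP-D3(BJ)/def2-SVP, the barrier counted from the minimum at the reactant end of the path; 0.5 kcal/mol or less counts as about the same. In the calculation, the rearrangement faces a barrier of 38.6 kcal/mol in the gas phase. Acetonitrile lowers the barrier by 0.6 kcal/mol in the conductor-like model and lowers it by 0.6 kcal/mol in SMD. Toluene lowers the barrier by 0.3 kcal/mol in the conductor-like model and lowers it by 0.3 kcal/mol in SMD: both count as about the same as in the gas phase. Between the two solvents in the conductor-like model the barrier differs by 0.3 kcal/mol, which counts as about the same. Charges are IAO charges. The labelled atoms are the six carbons C1, C2, C4, C6, C7 and C9 as drawn, at which C7-C4 forms, C6-C1 breaks, C9-C6 and C1-C2 rise to double bonds, and C7-C9 and C2-C4 drop to single bonds. Signs aside, the labelled atoms bear about as much charge at the transition state as at the reactant end of the path. In every 100 steps computed alike whose labelled atoms bear about as much charge, signs aside, at the transition state, acetonitrile in the conductor-like model lowers the barrier in 51, raises it in 16 and leaves it about the same in 33: this step belongs to the 51 with the lower barrier; in SMD acetonitrile lowers this step's barrier.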